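Let us begin with what the forecaster has on the board in front of it: the drawn structures, the list of bonds that change and the question that is put. It sees no number from any calculation, no energy and no length. We write the step as it is drawn: `CC(C)[N@H+:6]([C@@H](c1ccc(Cl)cc1)c1ccc(-c2ncnc3[nH]cnc23)cc1)[C@@:10](Oc1ccccc1)(OC(C)(C)C)[O-:8].[nH:11]1cccc[c:7]1=[O:5]>>c1cc(ccc1)O[C@:10]([N:6](C(C)C)[C@H](c1ccc(cc1)-c1ncnc2c1nc[nH]2)c1ccc(cc1)Cl)(OC(C)(C)C)[OH:8].c1c[n:11][c:7](cc1)[OH:5]`

The step is a proton relay through 2-pyridone which converts a zwitterionic tetrahedral adduct into the neutral form.

Let us read the left side first. C10 carries O8, N6, a phenoxy oxygen and a tert-butoxy oxygen. N6 bears H6, an isopropyl group and the diarylmethyl carbon, with the formal positive charge, and O8 bears the formal negative charge. In the pyridone, H11 sits on N11 and O5 is double-bonded to C7. On the right side O8 carries the former H11, O5 carries the former H6, and both formal charges are gone. Two bonds form, O8-H11 and H6-O5, and two break, N6-H6 and N11-H11.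

The forecaster reasoned that separated charges on nearby atoms would be very unfavourable. The substrate should therefore sit high in energy. The forecaster judged that the alkoxide would be a far stronger base than the pyridone nitrogen anion, and it judged that the ammonium would be a strong acid. The two reactants should then lie tightly paired, with H11 pulled toward O8 and H6 leaning toward O5. The forecaster expected the barrier to be mainly the cost of reshaping the atoms around the tertiary centre. For the transition state, the forecaster pictured H11 largely delivered to O8. The pyridone ring would then be pyridonate-like, and its oxygen would strip H6 from the ammonium. The forecaster expected O8-H11 to be nearly formed. H6-O5 should stay clearly longer, because N6 should keep a partial hold on H6.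

We turn now to the calculation, and barriers count from the starting minimum, as gas-phase electronic energy, save where noted; in that minimum the molecules form one complex. OrbMol v2 (a neural network potential) provided energies and geometries.

How high is the step? The computation returns an 8.4 kcal/mol barrier. The blind forecast of 3.0 kcal/mol for the barrier lay 5.4 kcal/mol too low. The barrier rests on one starting conformer.

Now the two bonds that break. For these we have N6-H6 at 1.03 Å at the start of the path and N11-H11 measuring 1.04 Å at the start of the path. Next to them we set N6-H6 measuring 1.22 Å at the saddle and N11-H11 measuring 1.53 Å at the saddle point. How far has each bond changed at the transition state? For that we need one more convention: the Wiberg bond orders were computed with GFN2-xTB. The two breaking bonds show an N6-H6 bond order of 0.51 at the saddle point and an N11-H11 bond order of 0.19. The two forming bonds show an O8-H11 bond order of 0.66 and an H6-O5 bond order of 0.36. Among the bonds between heavy atoms, the calculation returns a C10-O8 bond order of 1.07, an N6-C10 bond order of 0.86 and an O5-C7 bond order of 1.31.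

That leaves the lengths of the two forming bonds. As reference marks on the board, the products have O8-H11 at 1.00 Å at the end of the path and H6-O5 measuring 0.99 Å at the product end. On the side of the substrate, the optimised saddle point shows an O8-H11 separation of 1.05 Å at the transition state. The forecast of 1.10 Å for O8-H11 ended up 0.05 Å too long. At the pyridone oxygen, the same structure has H6-O5 at 1.30 Å at the saddle. The forecast of 1.35 Å for H6-O5 turned out 0.05 Å too long. The potential imitates ωB97M-V with def2-TZVPD. A shift fitted to DFT on similar steps lowered the energy of the saddle point by three tenths of a kcal/mol.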